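Student: Which bonds change in this step, and what margin do I keep for a further step of its kind?

Tutor: Start with the groups at the reacting atoms, read straight off the drawing: `CC(C)(C)c1cc[c:3]([O:4][C:9](C)=[S:7])cc1>>CC(C)(C)c1cc[c:3]([S:7][C:9](C)=[O:4])cc1`. As drawn, from left to right, this step is a 1,3 shift of an aryl group from oxygen to sulfur in O-aryl thiono compounds. The atoms to watch are C3, O4, C9 and S7.

On the left stands `C[C:9](=[S:7])[O:4][c:3]1ccc(C(C)(C)C)cc1`. C3 is a carbon of a benzene ring, and a tert-butyl group sits on the ring carbon opposite C3. Each of the two ring carbons next to C3 carries a hydrogen, with no larger group beside the reacting carbon. O4 links C3 to C9. C9 bears a methyl group and a double bond to S7, and S7 has no other partner.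

On the right stands `C[C:9](=[O:4])[S:7][c:3]1ccc(C(C)(C)C)cc1`, an isomer of the molecule on the left. Here S7 links C3 to C9, while O4 is the terminal atom, double-bonded to C9. Neither side carries a formal charge.

The new bond on the product side is C3-S7, and C3-O4 is gone. Between the remaining pairs, O4-C9 rises to a double bond and C9-S7 drops to a single bond.

The geometries come from B3LYP-D3(BJ)/def2-SVP and stay the same at both levels; electronic energies in the gas phase are used throughout; a reaction energy is the difference between the reactant and the product, each at its lowest located minimum. The reaction energy of this step is -11.1 kcal/mol at B3LYP-D3(BJ)/def2-SVP, -12.2 kcal/mol at ωB97M-V/def2-TZVP; that is a shift of -1.1 kcal/mol. Among the 253 steps counted for this class, the median shift is -1.4 kcal/mol, with eight of ten between -1.9 kcal/mol and -1.0 kcal/mol; this step, one of those counted, lies inside that span. Given a further step of the class, the reaction energy at ωB97M-V/def2-TZVP is estimated as the one at B3LYP-D3(BJ)/def2-SVP less 1.4 kcal/mol; 0.5 kcal/mol is the margin, that span's farthest reach from its median; such a margin covers the move from one level to the other and says nothing of the error left at the second. Worked on this step, -11.1 kcal/mol less 1.4 kcal/mol makes -12.5 kcal/mol, against -12.2 kcal/mol at ωB97M-V/def2-TZVP, 0.3 kcal/mol away, inside the margin; taken over unchanged, the value at B3LYP-D3(BJ)/def2-SVP would lie 1.1 kcal/mol from the one at ωB97M-V/def2-TZVP.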